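Which bonds have to be made and broken in the step `C/[N:1]=[C:3](\O)[N:9]=[C:4](N)N>>C[N:1]1[C:4](N)(N)[N:9]=[C:3]1O`, and what barrier does the calculation give for it? C4-N1 has to be made, and no pair of atoms has to come apart outright: C4-N9, C3-N9 and C3-N1 keep their atoms and change their order. A class means here the same pattern of bonds that form, break or change their order, between the same elements; its members are steps of two public data sets, computed anew.

The reactant `C/[N:1]=[C:3](\O)[N:9]=[C:4](N)N` is an open chain with the backbone N1, C3, N9, C4 and carries no formal charge. N1 bears a methyl group and is joined to C3 by a double bond. C3 bears a hydroxyl group and is joined to N9 by a single bond. N9 bears no group beyond its two chain neighbours and is joined to C4 by a double bond. C4 bears two amino groups. The backbone ends in N1 on one side and C4 on the other, and these two atoms are unbonded in the reactant. The step joins these two ends: C4-N1 forms, C4-N9 drops to a single bond, C3-N9 rises to a double bond, and C3-N1 drops to a single bond. No hydrogen changes its atom in the step. At the saddle point N1, C3, N9 and C4 form a ring of four atoms.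

The product `C[N:1]1[C:3](O)=[N:9][C:4]1(N)N` holds a four-membered ring closed by the new bond C4-N1. C4 now has four single bonds, two of them to its amino groups; N1 bears the methyl group and has three single bonds; C3 bears the hydroxyl group and has its double bond to N9.

Both barriers are electronic energies in the gas phase, counted from the minimum at the reactant end of the path, on geometries from B3LYP-D3(BJ)/def2-SVP. -1.7 kcal/mol: by so much this step's barrier moves from M06-2X/def2-TZVP, 41.0 kcal/mol, to ωB97M-V/def2-TZVP, 39.3 kcal/mol. Eight of ten of the 33 steps of its class computed alike show a move between -2.3 kcal/mol and -1.4 kcal/mol, with a median of -1.9 kcal/mol: this step lies inside that span. For a next step of this class computed alike: add the class's median to the barrier at M06-2X/def2-TZVP and allow for 0.5 kcal/mol: in eight of ten or more of these steps the sum lay that near the barrier at ωB97M-V/def2-TZVP. For this step the sum is 39.1 kcal/mol and the barrier at ωB97M-V/def2-TZVP 39.3 kcal/mol: 0.2 kcal/mol apart, within the allowance; taken as it is, the barrier at M06-2X/def2-TZVP misses that at ωB97M-V/def2-TZVP by 1.7 kcal/mol; this step is itself among the 33 steps counted.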